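Which bonds have to be made and broken in `COC(=O)c1cc[c:5]([O:3][C:2](SC)=[S:7])cc1>>COC(=O)c1cc[c:5]([S:7][C:2](SC)=[O:3])cc1`? C5-S7 has to form, and C5-O3 has to break. As drawn, from left to right, this step is a 1,3 shift of an aryl group from oxygen to sulfur in O-aryl thiono compounds.

What is the reactant, then? You have a benzene ring with a methyl ester group on one carbon, and in the para position to that carbon stands C5, the ring carbon that reacts. Its two ring neighbours each carry a hydrogen. C5 also carries O3, an oxygen with two single bonds, which links the ring to C2. And what does C2 bear? It has three partners: O3 by a single bond, S7 by a double bond, and a methylthio group by a single bond. S7 has C2 as its one neighbour in the reactant. Now trace the reacting atoms on the drawing: C5, O3, C2 and S7 make an open chain of four atoms, with C5 at one end and S7 at the other. The new bond joins the two ends of that chain.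

What is new in the product? C5 bears S7, which links the ring to C2. O3-C2 rises to a double bond, and C2-S7 drops to a single bond, which leaves O3 as a carbonyl oxygen with C2 as its one neighbour.

On geometries from B3LYP-D3(BJ)/def2-SVP throughout: electronic energies in the gas phase, with barriers from the reactant at its lowest located minimum. This step's barrier is 38.7 kcal/mol at B3LYP-D3(BJ)/def2-SVP and 39.9 kcal/mol at ωB97M-V/def2-TZVP: it moves by +1.2 kcal/mol. The median move among 253 steps of its class computed alike is +1.6 kcal/mol; eight of ten are found in the span from +1.0 kcal/mol to +2.2 kcal/mol: this step lies inside that span. Take the barrier at B3LYP-D3(BJ)/def2-SVP of a next step computed alike and add the median of its class; the barrier at ωB97M-V/def2-TZVP should lie within 0.6 kcal/mol of that: eight of ten or more of the counted steps lay inside. With no median added, this step's two barriers, 38.7 kcal/mol and 39.9 kcal/mol, are 1.2 kcal/mol apart; the sum with the median is 40.3 kcal/mol, 0.4 kcal/mol the distance left: within the allowance. This step is itself among the 253 steps counted.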